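We put the structure on the board: `S=C([N:6]1[CH2:2][CH2:5][N:4]([CH2:3][CH2:1]1)S(C)(=O)=O)Nc1ccc(cc1)[N+](=O)[O-]`. We start at the nitro group and walk across the benzene ring to the carbon opposite it, which carries the amine nitrogen of a thiourea. That nitrogen bears a hydrogen and joins the thiocarbonyl carbon, and the same carbon binds N6, a member of the saturated ring. The source of both energies and geometries is OrbMol v2, a neural network potential. From N6 the ring runs through C2 and C5 to N4, then returns through C3 and C1. N4 holds the methanesulfonyl group, a sulfur with its oxygens and a methyl. No bond forms or breaks: this is a piperazine ring leaving its chair. The moving part is the whole loop C5-C2-N6-C1-C3-N4, with the ring nitrogens at opposite corners, each carrying its substituent along.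

The drawing leaves questions open. Where does the ring go when it leaves the chair? Does N6, tied to the thiocarbonyl, keep its pyramid or flatten on the way? Does N4, under the sulfonyl group, behave in the same way? How deep does the ring pucker become? And what does the step cost?

A chair lies at the start and a twist-boat at the end. The total of the bond angles around N6 goes from about 355° in the chair to 358° at the saddle point and to about 360° in the twist-boat. The angle sum at N4 goes from about 350° in the chair to 359° at the saddle point and to about 350° in the twist-boat. The total pucker of the ring moves from 0.56 Å through 0.60 Å at the transition state to 0.74 Å. The potential approximates ωB97M-V in def2-TZVPD.

With these shapes on the board, we turn to the energies along the path. Counting starts at the first minimum, with gas-phase electronic energy. The forward step carries a barrier of 9.2 kcal/mol. One starting conformer stands behind the barrier. Counted from the start, the final form is 3.1 kcal/mol higher. The twist-boat faces 6.1 kcal/mol for the reverse step. The step stops short of the inverted chair, which was not computed.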